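`O=[N+]([O-])c1cccc([C:3](=[O:5])[SiH3:2])c1`

Start with what you can read off the drawing around the reacting carbon, C3. It carries three groups: a doubly bonded oxygen, O5; a silyl group, whose silicon Si2 bears three hydrogens; and a benzene ring. What else sits on that ring? A nitro group, placed meta to the carbon that bears C3, with one ring carbon between the two substituted positions. Here is the reaction as drawn: `O=[N+]([O-])c1cccc([C:3](=[O:5])[SiH3:2])c1>>O=[N+]([O-])c1cccc([C:3][O:5][SiH3:2])c1`.

The step drawn here, read from left to right, is a 1,2-shift of silicon from carbon to oxygen in an acylsilane.

Which bonds change, then? You can name three, all among Si2, C3 and O5. Si2-C3 breaks. Si2-O5 forms. C3-O5 drops to a single bond. Which atom changes its partner? Si2 does: it parts from C3 and ends on O5, the oxygen that C3 carries in the reactant. C3 and O5 stay bonded to each other on both sides of the arrow, and C3 stays bonded to the ring. The nitro group stands unchanged on its ring carbon, and its nitrogen and single-bonded oxygen hold the only formal charges in either structure.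

What is new in the product, `O=[N+]([O-])c1cccc([C:3][O:5][SiH3:2])c1`? O5 now bears two single bonds, one to C3 and one to Si2. C3 bears just O5 and the ring, with no hydrogen and no third group, which makes it a carbene carbon as drawn. Si2 keeps its three hydrogens and has O5 as its fourth partner.

The geometries come from B3LYP-D3(BJ)/def2-SVP; the barriers, electronic energies in the gas phase, count from the reactant at its lowest located minimum. The barrier of this step: 34.8 kcal/mol at B3LYP/def2-SVP; 36.3 kcal/mol at B3LYP-D3(BJ)/def2-SVP; the move, +1.5 kcal/mol. That move has a median of +1.3 kcal/mol in its class (81 steps computed alike) and runs from +0.6 kcal/mol to +2.1 kcal/mol in eight of ten: this step lies inside that span. In eight of ten or more of these steps the class's median, added to the barrier at B3LYP/def2-SVP, gave the barrier at B3LYP-D3(BJ)/def2-SVP to within 0.8 kcal/mol: on a next step of the class computed alike allow for that much. For this step the sum is 36.1 kcal/mol and the barrier at B3LYP-D3(BJ)/def2-SVP 36.3 kcal/mol: 0.2 kcal/mol apart, within the allowance; without the median added the miss is 1.5 kcal/mol; this step is itself among the 81 steps counted.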